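Let us put the step on the board: `[CH:4]#[N+:2][S-:1].CC(=O)[C:7]1=[CH:8]CCCC1>>CC(=O)[C@@:7]12CCCC[C@@H:8]1[CH:4]=[N:2][S:1]2`. On the left, C4 carries one hydrogen and is joined to N2, and N2 is joined to S1, with the formal plus charge on N2 and the formal minus charge on S1. Also on the left, C7 carries the acetyl group and belongs to a six-membered ring, and C8, the other end of the ring double bond, carries one hydrogen. Reading across the arrow, C4-C8 forms and S1-C7 forms. C8-C7 drops to a single bond, and C4-N2, drawn triple on the left, is drawn double on the right. The new five-membered ring holds S1, N2, C4, C8 and C7, and it shares C7 and C8 with the six-membered ring.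

As drawn, from left to right, this step is a 1,3-dipolar cycloaddition of a nitrile sulfide to an alkene.

We optimise the saddle point and the minima on both sides at B3LYP-D3(BJ)/def2-SVP in the gas phase. The saddle point has the s-cis shape: the non-reacting carbonyl group on C7 has its oxygen on the same side of its bond to C7 as the double bond C8-C7. How high is the barrier to that saddle point? What does the whole step release? And how far do these values differ from level to level?

For the energies, what follows is electronic energy at B3LYP-D3(BJ)/def2-SVP in the gas phase wherever nothing else is named, with each barrier counted from the separated molecules. The climb to the saddle point comes out as a 3.9 kcal/mol barrier in electronic energy above the separated molecules at B3LYP-D3(BJ)/def2-SVP in the gas phase. The calculation has, for the whole step, a reaction energy in electronic energy between the separate, relaxed molecules of the two sides at B3LYP-D3(BJ)/def2-SVP in the gas phase that comes to -42.7 kcal/mol.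

Now we leave the structures untouched and change the basis set alone. The saddle point then stands at a 7.0 kcal/mol barrier in electronic energy above the separated molecules at B3LYP-D3(BJ)/def2-TZVP//B3LYP-D3(BJ)/def2-SVP in the gas phase. The whole step carries a reaction energy in electronic energy between the separate, relaxed molecules of the two sides at B3LYP-D3(BJ)/def2-TZVP//B3LYP-D3(BJ)/def2-SVP in the gas phase that comes to -38.8 kcal/mol. Going from B3LYP-D3(BJ)/def2-SVP to B3LYP-D3(BJ)/def2-TZVP//B3LYP-D3(BJ)/def2-SVP, in electronic energy in the gas phase, raises the barrier, counted from the separated molecules, by 3.1 kcal/mol.

One more set of single points on those structures remains. Here the saddle point lies at an 8.9 kcal/mol barrier in electronic energy above the separated molecules at M06-2X/6-31G(d)//B3LYP-D3(BJ)/def2-SVP in the gas phase. For the whole step we read a reaction energy in electronic energy between the separate, relaxed molecules of the two sides at M06-2X/6-31G(d)//B3LYP-D3(BJ)/def2-SVP in the gas phase that comes to -47.4 kcal/mol. Going from B3LYP-D3(BJ)/def2-SVP to M06-2X/6-31G(d)//B3LYP-D3(BJ)/def2-SVP, in electronic energy in the gas phase, raises the barrier, counted from the separated molecules, by 5.0 kcal/mol. Outside that comparison, ωB97M-V/def2-TZVP, which benchmarks usually find more accurate, gives this step a barrier of 9.5 kcal/mol and a reaction energy of -49.7 kcal/mol on the same geometries.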